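Notes to self on one step, read from the drawing. The step as drawn: `CN=[C:8]=[N:3]c1ccccc1OC.C[C:6](=[O:7])[OH:2]>>C/N=[C:8](/[NH:3]c1ccccc1OC)[O:7][C:6](C)=[O:2]`. N3 carries a benzene ring, and the ring carbon next to the one on N3 bears a methoxy group. C8 sits between N3 and a second nitrogen, which carries a methyl group, and C8 is doubly bonded to both. On the other molecule, C6 bears a methyl group, O7 is doubly bonded to C6, and O2 holds H2.

As drawn, from left to right, this step is an addition of a carboxylic acid to a carbodiimide over a ring of six, giving the O-acylisourea. Partner A is `CN=[C:8]=[N:3]c1ccccc1OC`, which bears N3 and C8, and partner B is `C[C:6](=[O:7])[OH:2]`, which bears O2, H2, C6 and O7.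

Bookkeeping next. Two bonds form, N3-H2 and C8-O7, and one breaks, O2-H2. Across the drawing, O7-C6 drops to a single bond, C6-O2 rises to a double bond and N3-C8 drops to a single bond. Both oxygens of the acid are involved: one loses its hydrogen and the other gains a bond to carbon.

Open questions for myself. How long are the three bonds at the saddle point? How far has each come by then? Does the path stop at an intermediate on the way? Which partner gives up electrons, and what does it cost to bend each one into shape? How high is the climb, and where does the step end?

The optimised saddle point has a single imaginary frequency of 528i cm-1. The three bonds stand there at 1.16 Å for N3-H2 and 2.04 Å for C8-O7 and 1.34 Å for O2-H2 at the transition state. For the ends of the path, I note an O2-H2 distance of 1.00 Å at the reactant end of the path, an N3-H2 distance of 1.02 Å at the product end of the path and a C8-O7 distance of 1.42 Å.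

Charges are IAO charges and bond orders are Wiberg bond orders in the IAO basis, at B3LYP-D3(BJ)/def2-SVP. Take the two bonds at H2. O2-H2 stands at 61% of its change in bond order at the transition state, and N3-H2 stands at 60% of its change in bond order. Along the path O2-H2 and N3-H2 change together. Now C8-O7: C8-O7 stands at 29% of its change in bond order at the transition state, and N3-H2 is further along than C8-O7 at the transition state. On average the three forming and breaking bonds stand at 50% of their change in bond order at the transition state, and this is a central transition state. Any intermediate? The path runs in one stage.

Which way does charge move between the molecules? Partner A has given up 0.19 e of charge at the transition state, and partner B has taken up 0.19 e of charge at the transition state. And the frontier orbitals? The gap from the HOMO of partner A to the LUMO of partner B at B3LYP-D3(BJ)/def2-SVP, 5.9 eV, is smaller than the gap from the HOMO of partner B to the LUMO of partner A at B3LYP-D3(BJ)/def2-SVP, 7.1 eV.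

Now the cost of shaping the partners. Unless the sentence names something else, read every energy as electronic energy at PBE0-D3(BJ)/def2-SVP on geometries from B3LYP-D3(BJ)/def2-SVP in the gas phase and every barrier as measured from the separated molecules. The electronic distortion energy of partner A at B3LYP-D3(BJ)/def2-SVP in the gas phase, 17.9 kcal/mol, is smaller than that of partner B, 41.4 kcal/mol. Once bent, the two partners meet with an electronic interaction energy of -54.1 kcal/mol between the two distorted partners at the transition state at B3LYP-D3(BJ)/def2-SVP in the gas phase.

Then the climb itself: the calculation gives a barrier of 4.5 kcal/mol at PBE0-D3(BJ)/def2-SVP//B3LYP-D3(BJ)/def2-SVP in the gas phase, in electronic energy, above the separated molecules. The step ends with a reaction energy of -22.9 kcal/mol at PBE0-D3(BJ)/def2-SVP//B3LYP-D3(BJ)/def2-SVP in the gas phase, in electronic energy, between the separate, relaxed molecules of the two sides.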